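On seeing `C[c:4]1[n:8][cH:7][cH:9][n:1][n:2]1.C[CH:3]=[CH2:6]>>C[C@@:4]12[N:8]=[CH:7][C@@H:9]([N:1]=[N:2]1)[C@H:3](C)[CH2:6]2`, the forecaster pictured the ring as an electron-poor component of four atoms and the alkene as an electron-rich partner of two atoms. As drawn, from left to right, this step is a Diels-Alder reaction of an azine with an alkene. Partner A is `C[c:4]1[n:8][cH:7][cH:9][n:1][n:2]1`, which bears N1, N2, C4, C7, N8 and C9, and partner B is `[CH2:6]=[CH:3]C`, which bears C3 and C6.

The ring of partner A holds six atoms in the order C4, N8, C7, C9, N1, N2, with a methyl group on C4. C4 therefore stands between N2 and N8, and C9 stands between C7 and N1. Partner B carries its methyl group on C3, and C6 is its methylene end. Two bonds form, C4-C6 and C9-C3, and they tie two ring carbons to the two alkene carbons. C6-C3 drops to a single bond. The drawn adduct is bicyclic: C4 and C9 are linked by three bridges, one of N8 and C7, one of N2 and N1, and one of C6 and C3. N2 and N1 are joined there by a double bond, and so are N8 and C7.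

The forecaster reasoned that C4 was the most electron-poor carbon of the ring because two nitrogens flanked it. C9 should be less so with a single nitrogen beside it. On the alkene, C6 should be the nucleophilic end. C3 was thought to be better suited to accept the partial positive charge that would develop. C4-C6 should therefore be the shorter of the two forming bonds at the transition state. The methyl group on C4 was thought to slow that end somewhat. The forecaster concluded that the difference between the two bonds would be noticeable but not extreme. The barrier should reflect the cost of bringing the two pi systems together. The forecaster judged that an unactivated alkene and a ring without strong withdrawing groups would be a demanding pair. The methyl group on the ring should raise the barrier a little, while the methyl group on the alkene should help. The forecaster pictured both forming bonds as still long at the transition state and judged that point central.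

The calculation locates a saddle point with a single imaginary frequency of 492i cm-1. The path runs in one stage, and along the path C4-C6 and C9-C3 change together. How far apart do the reacting carbons stand at that point? At the methyl-bearing ring carbon the optimised structure has C4-C6 at 2.11 Å at the transition state. The forecast of 2.20 Å for C4-C6 came out 0.09 Å too long, which counts as a hit. The other end of the ring has C9-C3 at 2.15 Å. The forecast of 2.45 Å for C9-C3 came out 0.30 Å too long. The path ends with C4-C6 at 1.56 Å at the product end of the path and C9-C3 at 1.57 Å. Of the stretching of the two forming bonds in the imaginary mode, C4-C6 makes up 52%.

How far have the bonds come? The bond orders are of Wiberg's kind, in the IAO basis and the charges are IAO charges, at B3LYP-D3(BJ)/def2-SVP. The bond order of C4-C6 at the transition state, 0.41, and that of C9-C3, 0.38, are about the same. The bonds drawn double in the adduct and the old alkene bond appear in the same structure with an N2-N1 bond order of 1.64 at the transition state, an N8-C7 bond order of 1.63 and a C6-C3 bond order of 1.46. The two forming bonds have made 42% of their change in bond order on average. The blind forecast that the transition state would be central holds: the transition state is central.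

Charge and orbitals come next. Partner B has given up 0.10 e of charge at the transition state, and partner A has taken up 0.10 e of charge at the transition state. Partner A has the HOMO of partner A at -6.4 eV at B3LYP-D3(BJ)/def2-SVP and the LUMO of partner A at -2.1 eV at B3LYP-D3(BJ)/def2-SVP. Partner B has the HOMO of partner B at -7.0 eV at B3LYP-D3(BJ)/def2-SVP and the LUMO of partner B at 0.4 eV at B3LYP-D3(BJ)/def2-SVP. The gap from the HOMO of partner B to the LUMO of partner A at B3LYP-D3(BJ)/def2-SVP, 4.9 eV, is smaller than the gap from the HOMO of partner A to the LUMO of partner B at B3LYP-D3(BJ)/def2-SVP, 6.8 eV.

Now the energies. What follows is electronic energy at ωB97M-V/def2-TZVP on geometries from B3LYP-D3(BJ)/def2-SVP in the gas phase wherever nothing else is named, with each barrier counted from the separated molecules. The saddle point can be taken apart into its two distorted partners. The electronic distortion energy of partner A at B3LYP-D3(BJ)/def2-SVP in the gas phase, 24.1 kcal/mol, is larger than that of partner B, 11.5 kcal/mol. Next comes an electronic interaction energy of -19.0 kcal/mol between the two distorted partners at the transition state at B3LYP-D3(BJ)/def2-SVP in the gas phase. The 24.1 kcal/mol of electronic energy to distort partner A, the 11.5 kcal/mol of electronic energy to distort partner B and the electronic interaction energy of -19.0 kcal/mol between them add up to the barrier of 16.6 kcal/mol in electronic energy above the separated molecules at B3LYP-D3(BJ)/def2-SVP in the gas phase. The step as a whole comes with a -18.9 kcal/mol reaction energy in electronic energy between the separate, relaxed molecules of the two sides at ωB97M-V/def2-TZVP//B3LYP-D3(BJ)/def2-SVP in the gas phase. The climb to the saddle point comes out as a 19.8 kcal/mol barrier in electronic energy above the separated molecules at ωB97M-V/def2-TZVP//B3LYP-D3(BJ)/def2-SVP in the gas phase. The blind forecast of 26.0 kcal/mol for the barrier in electronic energy above the separated molecules at ωB97M-V/def2-TZVP//B3LYP-D3(BJ)/def2-SVP in the gas phase came out 6.2 kcal/mol too high.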